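Student: Which atoms change partners in this step, and what sits around them?

Tutor: Start from the drawing: `[BH3-:8][NH3+:7].C[C:2](CC1CCC1)=[O:5]>>[BH2:8][NH2:7].C[C@@H:2](CC1CCC1)[OH:5]`. As drawn, from left to right, this step is a transfer of two hydrogens from an amine borane to a carbonyl group. The amine borane on the left is one boron, B8, bonded to one nitrogen, N7. B8 carries three hydrogens, among them H8, and a formal negative charge; N7 carries three hydrogens, among them H7, and a formal positive charge. Its partner is a ketone, whose carbonyl carbon C2 is double-bonded to O5 and carries a methyl group and a methylene group. That methylene is joined to a cyclobutane ring of four carbons. On the right stand two neutral molecules. One is the aminoborane, with B8 bonded to N7 and two hydrogens on each of these atoms. The other is an alcohol. Two bonds are new: H8-C2 forms at the carbonyl carbon, and H7-O5 forms at the oxygen. Two are gone: B8-H8 breaks, and H7-N7 breaks. H8 passes from boron to carbon, and H7 passes from nitrogen to oxygen. C2-O5 drops to a single bond. C2 now bears four different groups, methyl, cyclobutylmethyl, the former H8 and O5, and is drawn as a stereocentre of one configuration.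

Each reaction energy is taken between the separate, relaxed molecules of the two sides; electronic energies in the gas phase are used throughout; only the level of the energy changes: the geometries are those of B3LYP-D3(BJ)/def2-SVP. From M06-2X/def2-TZVP to ωB97M-V/def2-TZVP this step's reaction energy goes from -21.0 kcal/mol to -18.7 kcal/mol: the reaction energy shifts by +2.3 kcal/mol. Among the 296 steps counted for this class, the median shift is +2.3 kcal/mol and eight of ten fall between +2.0 kcal/mol and +2.7 kcal/mol; this step, one of those counted, lies inside that span. For a further step of this class, the class's rule gives its reaction energy at ωB97M-V/def2-TZVP as the one at M06-2X/def2-TZVP plus 2.3 kcal/mol, give or take 0.4 kcal/mol, as far as that span reaches from the median; what the margin covers is the shift's spread among the counted steps, not the error of either level. Worked on this step, -21.0 kcal/mol plus 2.3 kcal/mol makes -18.7 kcal/mol: the value at ωB97M-V/def2-TZVP, to the tenth.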